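Which bonds change in `O=C1C[C@H:8]2[O:9][C@@H:2]12>>O=C1C[C-:8]=[O+:9][CH2:2]1`, what barrier does this step have at two levels of theory, and where does that barrier stand among the steps of its class?

The bonds to be made and broken are these: C2-H8 forms, while C8-H8 and C8-C2 break. Its class: steps of two public data sets, computed anew, in which bonds between the same elements form, break and change their order in the same pattern.

The reactant is a bicyclic ketone whose ring atoms are four carbons and one oxygen. A four-membered carbocycle, made up of the carbonyl carbon, a methylene carbon, C8 and C2, shares one edge, the bond between C8 and C2, with a three-membered epoxide ring that also holds O9. Beside that shared bond and its bond to O9, C8 carries H8 and the methylene carbon. C2 likewise carries O9, its own hydrogen and the carbonyl carbon. The ketone group therefore stands on C2 and the methylene group on C8, and the carbonyl group is drawn the same on both sides of the reaction. This is a step of one molecule: reactant and product are isomers, and H8 is the one atom that changes its partner, passing from C8 to C2. With C8-C2 gone, the edge shared by the two rings is lost and a single ring remains.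

The product `O=C1C[C-:8]=[O+:9][CH2:2]1` has a five-membered ring of four carbons and O9, with O9 now standing between C2 and C8. C8-O9 rises to a double bond. O9 bears a formal positive charge, and C8 bears a formal negative charge and holds no hydrogen. C2 is a new methylene carbon, with the former H8 as its second hydrogen. The two formal charges leave the molecule neutral.

Counted from the minimum at the reactant end of the path: electronic energies, gas phase, geometries from B3LYP-D3(BJ)/def2-SVP throughout. 62.1 kcal/mol at M06-2X/def2-TZVP, 60.2 kcal/mol at ωB97M-V/def2-TZVP: this step's barrier moves by -1.9 kcal/mol between the two. That move has a median of -0.8 kcal/mol in its class (223 steps computed alike) and runs from -2.2 kcal/mol to -0.2 kcal/mol in eight of ten: this step lies inside that span. The barrier at M06-2X/def2-TZVP with the class's median added came within 1.4 kcal/mol of the barrier at ωB97M-V/def2-TZVP in eight of ten or more of these steps: allow for as much on a next step of the class. For this step too the sum came within the allowance: 61.3 kcal/mol, 1.1 kcal/mol from its barrier at ωB97M-V/def2-TZVP; with nothing added the two barriers lie 1.9 kcal/mol apart; this step is one of the 223 steps counted.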